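In `C/[N:4]=[C:2](\c1ccc(-c2cccc(Cl)c2)cc1)[N:6]=[N+:9]=[N-:3]>>C[n:4]1[c:2](-c2ccc(-c3cccc(Cl)c3)cc2)[n:6][n:9][n:3]1`, which bonds have to be made and broken, and does N4-N3 stand alone among them?

As drawn, from left to right, this step is an azide-tetrazole ring closure. Start with what has to be made: one new bond, N4-N3, closes between N3, the terminal nitrogen of the azide group, and N4, the nitrogen that carries the methyl group. No bond breaks in the drawing. The reactant is an open chain of atoms running N4, C2, N6, N9, N3, and its two ends join.

The double bonds are placed differently on the two sides. In the reactant, N4 is doubly bonded to C2, and C2 is singly bonded to N6, the nitrogen through which the azide group is attached. Write the product with alternating single and double bonds, and N4-C2 and N6-N9 each drop to a single bond and C2-N6 rises to a double bond. The reactant is drawn with a positive formal charge on N9 and a negative one on N3; the product is drawn with no formal charges. The product is a tetrazole, a five-membered ring of four nitrogens and one carbon.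

Now for what sits at these atoms. N4 bears the methyl group. C2 bears a benzene ring, and the para position of that ring holds a second benzene ring, with a chlorine atom meta to the link between the two. In the product, N3 has two neighbours, N4 and N9.

All barriers rest on electronic energies from B3LYP-D3(BJ)/def2-SVP; the structures are the gas-phase ones throughout, and a solvent model is laid on them in single-point calculations; the zero of every barrier is the reactant at its lowest located minimum. From the gas phase to a conductor-like polarizable continuum model of toluene this step's barrier goes from 13.0 kcal/mol to 12.7 kcal/mol, a shift of -0.3 kcal/mol with the change of medium. In the class as counted, 414 steps, this change of medium moves the barrier by -0.6 kcal/mol in the median; -0.9 kcal/mol to -0.2 kcal/mol covers eight of ten steps; this step, itself counted, lies within that span. As for a further step of this class, the estimate of the barrier in the conductor-like model of toluene is the value in the gas phase less 0.6 kcal/mol; the margin on that is 0.4 kcal/mol (so far does the span reach from its median); that margin is on the change of medium alone; at 0.4 kcal/mol the margin is over half of the median's 0.6 kcal/mol: the rule says which way the barrier shifts rather than how far. Taking this step as the case, 13.0 kcal/mol less 0.6 kcal/mol is 12.4 kcal/mol; the barrier computed in the conductor-like model of toluene is 12.7 kcal/mol; the two lie 0.3 kcal/mol apart, inside the margin; with nothing taken off the gap would be the same, 0.3 kcal/mol.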